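`CS[C:9](=[S:1])[O:4][C:5]1(C(F)(F)F)CCCC[CH2:3]1>>CS[C:9]([SH:1])=[O:4].FC(F)(F)[C:5]1=[CH:3]CCCC1`

`CS[C:9](=[S:1])[O:4][C:5]1(C(F)F)CCCC[CH2:3]1>>CS[C:9]([SH:1])=[O:4].FC(F)[C:5]1=[CH:3]CCCC1`

Taken from left to right as drawn, each of the two reactions is a Chugaev elimination.

One fluorine atom is the whole change between the two structures: where the trifluoromethyl member has a trifluoromethyl group, the difluoromethyl member has a difluoromethyl group, with a hydrogen in that fluorine's place. On the left-hand side of each reaction stands one molecule, built on a six-membered carbon ring. Ring carbon C5 carries the fluorinated group and O4, and its ring neighbour C3 carries H3. O4 is bonded to C9, which is double-bonded to S1 and also carries a methylthio group. On the right-hand side stand two molecules: a small one made up of C9, O4, S1, H3 and the methylthio group, identical in both members, and a six-membered ring with the fluorinated group on it.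

Set the two sides against each other, and both members read alike. H3-S1 is a new bond, while H3-C3 and C5-O4 are lost. C3-C5 rises to a double bond, O4-C9 rises to a double bond, and C9-S1 drops to a single bond.

The changed group sits directly on C5 on both sides, on an atom whose bonds change. C3 and O4 are the neighbours of C5, and the group stands next to them; H3, C9 and S1 lie further off. On the right-hand side the group belongs to the ring molecule.

One definition serves both members: right-hand side less left-hand side, taken between the separate, relaxed molecules of the two sides; two reaction energies within 1.0 kcal/mol of each other are too close to call; otherwise the more negative one is named as the lower; structures are not part of the comparison: reactants and products are those optimised at B3LYP-D3(BJ)/def2-SVP for both levels; neither the kind of energy nor the medium changes: each number is an electronic reaction energy in the gas phase.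

At B3LYP-D3(BJ)/def2-SVP the reaction energy of the trifluoromethyl member is 7.6 kcal/mol and that of the difluoromethyl member 6.7 kcal/mol; neither is named as the lower, since 0.9 kcal/mol is too close to call.

Taken at B3LYP-D3(BJ)/def2-TZVP, the reaction energy is -0.6 kcal/mol in the trifluoromethyl member's case and -1.7 kcal/mol in the difluoromethyl member's: a difference of 1.1 kcal/mol, and the difluoromethyl member lies lower.

The difference, the difluoromethyl member's reaction energy less the trifluoromethyl member's, is itself a reaction energy: that of a formal exchange, the difluoromethyl member's reaction run forwards and the trifluoromethyl member's run backwards.

From B3LYP-D3(BJ)/def2-SVP to B3LYP-D3(BJ)/def2-TZVP, -8.2 kcal/mol is the shift of the trifluoromethyl member's reaction energy and -8.4 kcal/mol that of the difluoromethyl member's; with its sign, the difference is -0.9 kcal/mol before and -1.1 kcal/mol after the change, 0.2 kcal/mol apart.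

The count for this class covers 124 pairs built from 141 reactions: by size, reaction energies shift by 5.9 kcal/mol in the median and differences change by 0.5 kcal/mol; eight in ten differences change by no more than 1.1 kcal/mol; 96 pairs can be ranked at B3LYP-D3(BJ)/def2-SVP, and at B3LYP-D3(BJ)/def2-TZVP the ranking is unchanged in 89, reversed in none and lost, as too close, in 7; this pair was itself counted for the class.

For a pair of the class that was not counted, the difference at B3LYP-D3(BJ)/def2-SVP is kept as the estimate at B3LYP-D3(BJ)/def2-TZVP, with 1.1 kcal/mol either way covering eight cases out of ten; the ranking is kept in 89 of 96 ranked pairs; one reaction energy alone shifts by 5.9 kcal/mol in the median, at least double the 0.5 kcal/mol of a difference; agreement between the two settings is counted; the accuracy of either level is a separate matter.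

This pair's own difference changes by 0.2 kcal/mol between the two settings, within the rule's 1.1 kcal/mol; and a ranking is possible at B3LYP-D3(BJ)/def2-TZVP (the difluoromethyl member lower) but not at B3LYP-D3(BJ)/def2-SVP.

How often such an estimate holds was counted on some computed cases of the class; for further cases it may hold less often.

B3LYP-D3(BJ)/def2-TZVP puts the reaction energies too low: on the same geometries ωB97M-V/def2-TZVP gives +4.2 kcal/mol for the trifluoromethyl member and +2.4 kcal/mol for the difluoromethyl member. In electronic energy each step is therefore uphill, not downhill.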